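Before any energy, the drawing: `CC[C@H:4]1[CH2:9][CH:3]=[N:2]1>>CC/[CH:4]=[N:2]/[CH:3]=[CH2:9]`. On the left stands a ring of four atoms, N2, C3, C9 and C4. An ethyl group sits on C4, the ring carbon bonded to N2. C9 is a methylene group between C4 and C3, and C3 carries one hydrogen and the double bond to N2. Reading across to the open chain, C9-C4 breaks, C9-C3 rises to a double bond, N2-C4 rises to a double bond, and C3-N2 drops to a single bond. The ethyl group stays on C4.

The step drawn here, read from left to right, is a four-electron ring opening of a 1-azetine.

The drawing says nothing about energy, so what has to be known? The saddle point and the minima on both sides were optimised at B3LYP-D3(BJ)/def2-SVP, and every other level here is a single point on those geometries. Four questions stand open. How high is the barrier at the geometry's own level? What does each other level give for it? Where does the open chain lie against the ring? In which direction, and by how much, does each other level differ from the geometry's own?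

A sceptic wants the terms stated: energies are given in electronic energy at B3LYP-D3(BJ)/def2-SVP in the gas phase, unless something else is named, and a barrier is counted from the reactant at its lowest located minimum.

The geometry's own level comes first, and the calculation gives a barrier in electronic energy above the reactant at its lowest located minimum at B3LYP-D3(BJ)/def2-SVP in the gas phase that comes to 31.9 kcal/mol. Three single points remain, taken one basis set after another. The first yields a barrier in electronic energy above the reactant at its lowest located minimum at M06-2X/6-31G(d)//B3LYP-D3(BJ)/def2-SVP in the gas phase that comes to 36.3 kcal/mol. The second yields a barrier in electronic energy above the reactant at its lowest located minimum at M06-2X/6-311+G(d,p)//B3LYP-D3(BJ)/def2-SVP in the gas phase that comes to 34.3 kcal/mol. The third yields a barrier in electronic energy above the reactant at its lowest located minimum at M06-2X/def2-TZVP//B3LYP-D3(BJ)/def2-SVP in the gas phase that comes to 34.2 kcal/mol.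

Now the far end of the step: where does the open chain lie? The optimised minima carry a reaction energy of -9.9 kcal/mol in electronic energy between the separate, relaxed molecules of the two sides at B3LYP-D3(BJ)/def2-SVP in the gas phase. The first single point carries a reaction energy of -4.8 kcal/mol in electronic energy between the separate, relaxed molecules of the two sides at M06-2X/6-31G(d)//B3LYP-D3(BJ)/def2-SVP in the gas phase. Next stands a reaction energy of -6.4 kcal/mol in electronic energy between the separate, relaxed molecules of the two sides at M06-2X/6-311+G(d,p)//B3LYP-D3(BJ)/def2-SVP in the gas phase. The third single point carries a reaction energy of -7.3 kcal/mol in electronic energy between the separate, relaxed molecules of the two sides at M06-2X/def2-TZVP//B3LYP-D3(BJ)/def2-SVP in the gas phase.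

What remains is the difference at the saddle point, taken against the geometry's own level and in the same sequence. In electronic energy in the gas phase, the change from B3LYP-D3(BJ)/def2-SVP to M06-2X/6-31G(d)//B3LYP-D3(BJ)/def2-SVP raises the barrier, counted from the reactant at its lowest located minimum, by 4.3 kcal/mol. In electronic energy in the gas phase, the change from B3LYP-D3(BJ)/def2-SVP to M06-2X/6-311+G(d,p)//B3LYP-D3(BJ)/def2-SVP raises the barrier, counted from the reactant at its lowest located minimum, by 2.4 kcal/mol. In electronic energy in the gas phase, the change from B3LYP-D3(BJ)/def2-SVP to M06-2X/def2-TZVP//B3LYP-D3(BJ)/def2-SVP raises the barrier, counted from the reactant at its lowest located minimum, by 2.2 kcal/mol.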